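Which groups sit at the reacting atoms of `Cl[C:5](=[CH2:9])[CH2:3][N:8]=[N+:1]=[N-:6]>>Cl[C:5]([CH2:9][N:6]=[N+:1]=[N-:8])=[CH2:3]`? Each molecule is an allylic azide. On the left, C5 bears a chlorine and joins two methylene carbons: C9 by a double bond and C3 by a single bond. C3 carries the azide chain through N8, with N1 in the middle and the formal negative charge on N6.

As drawn, from left to right, this step is a [3,3]-sigmatropic shift of an allylic azide (Winstein rearrangement). The molecules on the two sides of this step are the same, though atoms have changed places: the step is degenerate.

Which bonds change, and between which atoms? N6-C9 forms, and N8-C3 breaks. C5-C9 drops to a single bond, and C3-C5 rises to a double bond. On the right, C9 carries the azide chain through N6, and the formal negative charge stands on N8. C3 is the methylene end of the alkene.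

Every barrier here is an electronic energy at B3LYP-D3(BJ)/def2-SVP; nothing was optimised in a solvent model: the gas-phase geometries are kept, and the energy in such a model is computed on them as they are; every barrier is taken from the reactant at its lowest located minimum. This step has a barrier of 27.4 kcal/mol in the gas phase and one of 26.5 kcal/mol in a conductor-like polarizable continuum model of toluene; the shift with the change of medium is -0.9 kcal/mol. Taking the 140 counted steps of the class together, the barrier shifts by a median of -0.9 kcal/mol, in eight of ten steps by -1.4 kcal/mol to -0.4 kcal/mol; this step belongs to those counted and lies within that span. For a further step that belongs to this class, the class's rule gives that step's barrier in the conductor-like model of toluene as the one in the gas phase less 0.9 kcal/mol, plus or minus 0.5 kcal/mol, the farthest that the span runs from its median; that margin is on the change of medium alone; at 0.5 kcal/mol the margin is over half of the median's 0.9 kcal/mol: the rule says which way the barrier shifts rather than how far. Put to this step, the rule gives 27.4 kcal/mol less 0.9 kcal/mol, or 26.5 kcal/mol: to the tenth the barrier computed in the conductor-like model of toluene; with nothing taken off the gap would be 0.9 kcal/mol.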